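`[H]/N=[CH:3]/[C:2](C)(C)[CH:7]=O`

Two methyl groups sit on C2, and C2 is also joined to two further carbons: C3, the imine carbon, which carries H3 and a double bond to a nitrogen bearing its own hydrogen, and C7, the carbon of an aldehyde group. The step as drawn is `[H]/N=[CH:3]/[C:2](C)(C)[CH:7]=O>>C[C:2](C)=[C:3]=N.O=[CH2:7]`. This step is classed by the bonds that change in it: a carbon-hydrogen bond forms, a carbon-carbon bond breaks, a carbon-hydrogen bond breaks and a carbon-carbon single bond becomes a double bond; the other members are steps that start from one molecule, taken from two public data sets and computed anew, that share this pattern. In the steps of one class the same bonds change and the same ones share an atom; the members have at most 10 non-hydrogen atoms. The starting material `[H]/N=[CH:3]/[C:2](C)(C)[CH:7]=O` is a single open-chain molecule, and C2 is a quaternary carbon: its four neighbours are the two methyl carbons, C3 and C7. C7 carries a hydrogen of its own and a double bond to oxygen. H3 stands on C3, and the carbon that receives it is C7. In this step C7-H3 forms and C3-H3 breaks. C2-C7 breaks as well, and C2-C3 rises to a double bond. At the saddle point the reacting atoms C2, C3, H3 and C7 form a ring of four atoms. Two molecules come out of the step. C7, now bearing two hydrogens, is the carbon of formaldehyde `C=O`. The other product, `C[C:2](C)=[C:3]=N`, is a ketenimine, in which C3 now bears double bonds to both C2 and nitrogen. Geometries from B3LYP-D3(BJ)/def2-SVP; on them electronic energies in the gas phase, barriers from the minimum at the reactant end of the path. From B3LYP/def2-SVP to B3LYP-D3(BJ)/def2-SVP this step's barrier goes from 72.1 kcal/mol to 72.5 kcal/mol: by +0.4 kcal/mol. Among the 309 steps of its class computed alike the median move is -0.2 kcal/mol; between -0.6 kcal/mol and +0.3 kcal/mol lie eight of ten: this step lies over the upper end of that span. The class's median move is small, -0.2 kcal/mol, so it is the allowance that counts; for a next step of this class computed alike, add the class's median to its barrier at B3LYP/def2-SVP and allow 0.5 kcal/mol either way for the barrier at B3LYP-D3(BJ)/def2-SVP: of the steps counted, eight of ten or more bear that out. Left as it stands, this step's 72.1 kcal/mol at B3LYP/def2-SVP lies 0.4 kcal/mol from its barrier at B3LYP-D3(BJ)/def2-SVP; once the median is added the distance is 0.6 kcal/mol (the sum: 71.9 kcal/mol): outside the allowance; for this one step adding the median widens the miss. This step belongs to the 309 steps counted.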